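The reaction under discussion is drawn as `O=[C:6]=[CH:2]/[CH:3]=[C:9](/c1ccccc1)[CH:7]=[CH2:4]>>O=[C:6]1[CH2:4][CH:7]=[C:9](c2ccccc2)[CH:3]=[CH:2]1`. The open chain `[CH2:4]=[CH:7]/[C:9](=[CH:3]\[CH:2]=[C:6]=O)c1ccccc1` ends on one side in a ketene group: C6 bears the oxygen and no hydrogen, and it has a double bond to C2. On the other side the chain ends in a vinyl group, with C7 bearing one hydrogen and the terminal methylene carbon C4 bearing two. Between these ends stand C2 and C3, each with one hydrogen, and C9, which bears the phenyl ring. That ring is the sole substituent on the carbon chain apart from the ketene oxygen. It stands on C9, next to C3 and C7, and on neither of the two carbons that become bonded, C6 and C4.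

Apart from the carbon-oxygen bond, three double bonds alternate along the chain, at C6-C2, C3-C9 and C7-C4, with single bonds at C2-C3 and C9-C7. The product `O=[C:6]1[CH:2]=[CH:3][C:9](c2ccccc2)=[CH:7][CH2:4]1` is a six-membered ring that contains all six chain carbons, in the order C6, C2, C3, C9, C7, C4. One new bond is needed to reach it: C6-C4 forms, joining the ketene carbon to the methylene end, so the chain closes. The remaining changes can be read off along the ring. C2-C3 rises to a double bond and C9-C7 rises to a double bond. C6-C2 drops to a single bond, C3-C9 drops to a single bond and C7-C4 drops to a single bond. No hydrogen changes its carbon, the oxygen stays on C6, now a ketone carbon, and the phenyl ring stays on C9. What remains to be asked of this closure is the height of its barrier.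

No structure was relaxed in a solvent: each number there rests on single points at the gas-phase geometries and is set against the gas phase; energies are electronic, at B3LYP-D3(BJ)/def2-SVP, the barrier counted from the minimum at the reactant end of the path; 0.5 kcal/mol or less counts as about the same. For the closure of C6-C4, the calculation gives a barrier of 6.7 kcal/mol in the gas phase. Acetonitrile lowers the barrier by 0.4 kcal/mol in the conductor-like model and lowers it by 0.7 kcal/mol in SMD: the first counts as about the same as in the gas phase. Toluene lowers the barrier by 0.2 kcal/mol in the conductor-like model and lowers it by 0.5 kcal/mol in SMD: both count as about the same as in the gas phase. Acetonitrile and toluene leave the barrier about where the other does, 0.2 kcal/mol apart, both in the conductor-like model. By charge is meant the IAO charge. The labelled atoms are the chain carbons C2, C3, C4, C6, C7 and C9 as drawn, and the bonds that change at them are C6-C4, which forms, C2-C3 and C9-C7, which rise to double bonds, and C6-C2, C3-C9 and C7-C4, which drop to single bonds. The labelled atoms bear 0.11 e less charge, whatever its sign, at the transition state than at the reactant end of the path. Take 100 steps computed alike whose labelled atoms bear over 0.10 e less charge, signs aside, at the transition state: acetonitrile in the conductor-like model lowers the barrier in 31 of them, leaves it about the same in 36 and raises it in 33; this step is among the 36 with about the same barrier; in SMD acetonitrile lowers this step's barrier.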